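Look at which groups sit on the reacting atoms in this reaction: `C[C:5](C)=[S+:4][O-:7].C[C:3]#[C:8]C(F)F>>C[C:5]1(C)[S:4][O:7][C:3](C)=[C:8]1C(F)F`. As drawn, from left to right, this step is a 1,3-dipolar cycloaddition of a sulfine (a thiocarbonyl oxide) to an alkyne. What do you find on the sulfine `C[C:5](C)=[S+:4][O-:7]`? C5 carries two methyl groups and is double-bonded to S4. S4 bears the formal positive charge, and O7, singly bonded to S4, bears the formal negative charge. And on the alkyne `C[C:3]#[C:8]C(F)F`? C3 and C8 share the triple bond, C3 carries a methyl group, and C8 carries a difluoromethyl group. Which atoms have to meet? Read the labels and you see that two bonds form: C5-C8 and O7-C3. The C5-S4 double bond drops to a single bond, and the C8-C3 triple bond becomes a double bond. What is new in the product? You now have a five-membered ring free of formal charges. C5 is a ring carbon with four single bonds, and the ring's double bond links C3, which now bears O7 beside its methyl group, to C8, which now bears C5 beside its difluoromethyl group. Counted from the complex of the two partners: electronic energies, gas phase, geometries from B3LYP-D3(BJ)/def2-SVP throughout. At B3LYP-D3(BJ)/def2-SVP this step's barrier is 21.3 kcal/mol, at B3LYP-D3(BJ)/def2-TZVP 26.6 kcal/mol: a move by +5.3 kcal/mol. The class's own record, 50 steps computed alike: a median move of +4.8 kcal/mol, eight of ten from +3.8 kcal/mol to +5.7 kcal/mol: this step lies inside that span. The barrier at B3LYP-D3(BJ)/def2-TZVP of a next step computed alike is estimated by its barrier at B3LYP-D3(BJ)/def2-SVP with the class's median added, give or take 1.0 kcal/mol: eight of ten or more of the counted steps lay inside. Taken as it is, this step's barrier at B3LYP-D3(BJ)/def2-SVP misses the one at B3LYP-D3(BJ)/def2-TZVP by 5.3 kcal/mol; with the median added the sum reads 26.1 kcal/mol and misses by 0.5 kcal/mol: within the allowance. This step is itself among the 50 steps counted.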